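Which bonds have to be made and broken on the way through `COC(=O)[c:10]1[n:9][n:7][cH:6][n:11][n:3]1.CS[C:4]#[C:2]C>>COC(=O)[C@@:10]12[N:9]=[N:7][C@@H:6]([N:11]=[N:3]1)[C:4](SC)=[C:2]2C`? C10-C2 and C6-C4 are the two bonds that form, and no link between two atoms is cut anywhere in the drawing.

The step drawn here, read from left to right, is a Diels-Alder reaction of an azine with an alkyne.

Which molecules stand on the two sides? The left side holds two. One is a six-membered ring of two carbons and four nitrogens, carrying a methyl ester group on one ring carbon and a hydrogen on the other. The second is an alkyne with a methyl group at one end and a methylthio group at the other. The right side holds a single bicyclic molecule.

What sits at the reacting atoms? In the ring, C10 bears the ester group and C6 bears the hydrogen. In the alkyne, C2 bears the methyl group and C4 bears the methylthio group. The new bond C10-C2 joins the ester-bearing carbon to the methyl-bearing one, and the new bond C6-C4 joins the hydrogen-bearing carbon to the sulfur-bearing one.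

What becomes of the bonds between these atoms? C2-C4, a triple bond on the left, is a double bond on the right. In the former ring, C10-N3, C10-N9, N11-C6 and N7-C6 each drop to a single bond, while N3-N11 and N9-N7 each rise to a double bond.

Where do the three links between C10 and C6 run on the right? One runs through N3-N11, one through N9-N7 and one through C2-C4, with C10 and C6 as the bridgehead atoms.

The geometries, the harmonic frequencies and the energies all come from one level, B3LYP-D3(BJ)/def2-SVP in the gas phase; in this class two molecules become one; both reaction energies are taken between the separate, relaxed molecules of the two sides, the reactant side's energy being taken off the product side's; each species counts as an ideal gas at 1 atm, 298.15 K; what is called the entropy term is minus the temperature times the change of entropy: plus where entropy is lost, minus where it is gained.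

For this step the calculation gives a reaction energy of -42.1 kcal/mol in electronic energy and of -23.9 kcal/mol in free energy: its correction is +18.2 kcal/mol.

+16.5 kcal/mol is the entropy term by itself: two freely moving molecules have become one, which trades translation and rotation for vibration; the remaining +1.7 kcal/mol of the correction comes from zero-point energy and thermal enthalpy.

Taking every class together, over 30,148 computed steps in which two molecules become one, none larger than 28 non-hydrogen atoms, the corrections have their median at +18.1 kcal/mol; +16.0 kcal/mol to +19.8 kcal/mol holds four in five; without a class to go by, the rule by the count of molecules gives the estimate: the electronic reaction energy plus 18.1 kcal/mol, with a margin of 2.1 kcal/mol. That margin comes from the classes counted, most of them cycloadditions, and does not hold for every class: many steps that join two molecules add only about 15 kcal/mol.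

Taken by itself, this class has 182 counted steps with a median correction of +17.7 kcal/mol, and +15.7 kcal/mol to +19.3 kcal/mol holds four in five; this step's own correction lies inside that range.

To estimate the reaction energy in free energy of a further step of this class, add 17.7 kcal/mol to its electronic reaction energy and allow a margin of 2.0 kcal/mol, and at least four in five of the counted corrections lie that near the median; both margins are on the correction between the two kinds of energy, neither on the level's own error.

Worked on this step, the rule by the count of molecules gives -24.0 kcal/mol; the calculation has -23.9 kcal/mol; the two lie 0.1 kcal/mol apart, inside the count's margin of 2.1 kcal/mol.

The class's rule, worked likewise: -42.1 kcal/mol plus 17.7 kcal/mol gives -24.4 kcal/mol, and that lies 0.5 kcal/mol from the computed -23.9 kcal/mol, inside the class's margin of 2.0 kcal/mol; the nearer estimate is the one by the count of molecules.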